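`C[S@@:1](=[O:7])[S:4][CH2:3]C1CCCC1`

Notes to self, reading the left side: S1 carries a methyl group, a double bond to O7 and a single bond to S4, and it is drawn with a defined configuration. S4 links S1 to C3, and C3 is a methylene carbon bearing H3, a second hydrogen and a cyclopentyl ring. Full scheme, labels on: `C[S@@:1](=[O:7])[S:4][CH2:3]C1CCCC1>>C[S:1][OH:7].C1CCC([CH:3]=[S:4])C1`.

As drawn, from left to right, this step is a syn elimination of a thiosulfinate over five centres, giving a thiocarbonyl compound and a sulfenic acid.

The left side is one molecule, the thiosulfinate `C[S@@:1](=[O:7])[S:4][CH2:3]C1CCCC1`. The right side has two molecules. The sulfenic acid `C[S:1][OH:7]` has the methyl group on S1, and O7 links S1 to H3; S1 carries no configuration mark here. The thiocarbonyl compound `[S:4]=[CH:3]C1CCCC1` has the cyclopentyl ring and one hydrogen on C3, and S4 is a terminal atom. H3 passes from C3 to O7: H3-O7 is new on the product side and H3-C3 is gone. S4-S1 is gone too, and that is the bond joining the two product halves. C3-S4 rises to a double bond, and S1-O7 drops to a single bond. The five atoms S1, O7, H3, C3 and S4 make up the ring at the transition state.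

By reaction energy is meant the difference between the separate, relaxed molecules of the two sides; the energies are electronic, in the gas phase; both levels are run on one set of geometries, from B3LYP-D3(BJ)/def2-SVP. The reaction energy of this step is 16.3 kcal/mol at B3LYP-D3(BJ)/def2-SVP, 22.5 kcal/mol at B3LYP-D3(BJ)/def2-TZVP: a shift of +6.2 kcal/mol. For this class (83 counted steps), the same change of level shifts the reaction energy by +7.1 kcal/mol in the median, by +5.6 kcal/mol to +8.2 kcal/mol in eight of ten; this step is among those counted and lies inside that span. With a further step of this class in hand, the reaction energy at B3LYP-D3(BJ)/def2-TZVP is estimated as the one at B3LYP-D3(BJ)/def2-SVP plus 7.1 kcal/mol, with a margin of 1.5 kcal/mol, that span's farthest reach from its median; what the margin covers is the shift's spread among the counted steps, not the error of either level. On this step: 16.3 kcal/mol plus 7.1 kcal/mol gives 23.4 kcal/mol; at B3LYP-D3(BJ)/def2-TZVP the calculation gives 22.5 kcal/mol, a gap of 0.9 kcal/mol, inside the margin.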